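The first thought on seeing this reaction goes to the boron atom: `N#Cc1ccc([B:5](c2ccc(C#N)cc2)[CH2:1][C:8]#[N:7])cc1>>N#Cc1ccc([B:5](c2ccc(C#N)cc2)[N:7]=[C:8]=[CH2:1])cc1`. As drawn, from left to right, this step is a 1,3 shift of boron from carbon to nitrogen in alpha-boryl nitriles. On the left B5 is bonded to the methylene carbon C1, on the right to the nitrile nitrogen N7, and on both sides it carries the same two para-cyanophenyl groups. As drawn, B5-N7 forms and B5-C1 breaks. The chain between them is redrawn as well: C1-C8 is single on the left and double on the right, while C8-N7 is triple on the left and double on the right. The cyano groups on the two rings are drawn alike on both sides.

The forecaster reasoned that the empty orbital on boron would let B5 take up the nitrile nitrogen with ease. The forecaster argued that the two para-cyanophenyl groups would sharpen the Lewis acidity of B5. It expected that N7 would then reach B5 more readily. Against that, it reasoned that a genuine boron-carbon bond would have to be broken. The forecaster then guessed a figure for the barrier. The forecaster expected B5-C1 to be clearly stretched at the transition state. It pictured B5-N7 as partly formed and guessed a length for each of the two bonds. The forecaster judged the transition state to be central because both bonds should have changed to similar degrees.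

Now for what the calculation gives, starting with the energies. Unless something else is named, barriers are counted from the reactant at its lowest located minimum and given in electronic energy, in the gas phase, at ωB97M-V/def2-TZVP//B3LYP-D3(BJ)/def2-SVP. The energy balance of the step comes out as a -2.3 kcal/mol reaction energy between the reactant and the product, each at its lowest located minimum, in electronic energy at ωB97M-V/def2-TZVP//B3LYP-D3(BJ)/def2-SVP in the gas phase. How high is the climb between the two ends? Level after level on the same structures (the saddle point and the minima on both sides, from B3LYP-D3(BJ)/def2-SVP), the barrier in electronic energy above the reactant at its lowest located minimum in the gas phase reads 26.0 kcal/mol at B3LYP-D3(BJ)/def2-SVP, 27.7 kcal/mol at B3LYP-D3(BJ)/def2-TZVP, 22.5 kcal/mol at M06-2X/6-31G(d), 23.1 kcal/mol at PBE0-D3(BJ)/def2-TZVP and 24.7 kcal/mol at ωB97M-V/def2-TZVP. The blind forecast of 22.0 kcal/mol for the barrier in electronic energy above the reactant at its lowest located minimum at ωB97M-V/def2-TZVP//B3LYP-D3(BJ)/def2-SVP in the gas phase proved 2.7 kcal/mol too low.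

The geometry comes next, starting on the carbon side. Along the path the calculation has B5-C1 measuring 1.61 Å at the reactant end of the path, then B5-C1 measuring 2.05 Å at the transition state. The forecast of 2.02 Å for B5-C1 proved 0.03 Å too short, which counts as a hit. On the nitrogen side the product carries B5-N7 measuring 1.40 Å at the product end of the path. The optimised saddle point has B5-N7 measuring 1.69 Å at the transition state. The forecast of 1.85 Å for B5-N7 proved 0.16 Å too long.

Then come the electrons. By bond order is meant the Wiberg bond order in the IAO basis, by charge the IAO charge, at B3LYP-D3(BJ)/def2-SVP. On the carbon that lets go of boron, the calculation places -0.41 e on C1 at the reactant end of the path and -0.35 e on C1 at the transition state. On the nitrogen it places -0.24 e on N7 at the reactant end of the path and -0.24 e on N7 at the transition state. The two bonds to boron show a bond order of 0.61 for B5-N7 and a bond order of 0.45 for B5-C1. Along the chain the saddle point has a bond order of 1.38 for C1-C8 and a bond order of 2.19 for C8-N7. How far has each bond to boron come? B5-N7 has made 48% of its change in bond order, and B5-C1 has made 59% of its change in bond order. On average the two forming and breaking bonds stand at 54% of their change in bond order, and the calculation adds a synchronicity of 0.89 at the transition state. Along the path the bonds change in one stage. The blind forecast that the transition state would be central holds: the transition state is central.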